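In `C[C:9]#[N+:2][O-:3].[CH2:4]=[O:8]>>C[C:9]1=[N:2][O:3][CH2:4][O:8]1`, the bonds to be made are C9-O8 and O3-C4, and the bonds that give up order are C9-N2 and O8-C4. The step drawn here, read from left to right, is a 1,3-dipolar cycloaddition of a nitrile oxide to a carbonyl group. The three-atom partner, `C[C:9]#[N+:2][O-:3]`, is acetonitrile oxide: a methyl group on C9, a triple bond from C9 to N2, and a single bond from N2 to O3. N2 carries a formal positive charge and O3 a formal negative charge, and C9 bears no hydrogen. The two-atom partner, `[CH2:4]=[O:8]`, is formaldehyde: C4 bears two hydrogens and is double-bonded to O8. The two ends of the three-atom chain, C9 and O3, are the atoms that take up the new bonds, and the two atoms of the carbonyl group are their partners. In the pairing as drawn, C9 bonds to the carbonyl oxygen O8, and O3 bonds to the carbonyl carbon C4. At the saddle point the reacting atoms C9, N2, O3, C4 and O8 form a ring of five atoms. C9-N2 drops to a double bond, and O8-C4 drops to a single bond. Nothing leaves: all the atoms of both molecules end up in one molecule, `C[C:9]1=[N:2][O:3][CH2:4][O:8]1`. New in it is a five-membered ring of two carbons, two oxygens and one nitrogen. C9 now bears the methyl group and a double bond to N2, C4 is a methylene end between two oxygens, and the formal charges of N2 and O3 are gone. Both barriers are electronic energies in the gas phase, counted from the separated molecules, on geometries from B3LYP-D3(BJ)/def2-SVP. This step's barrier reads 11.4 kcal/mol at M06-2X/def2-TZVP and 8.6 kcal/mol at ωB97M-V/def2-TZVP, a move by -2.8 kcal/mol. Over 42 steps of the class, computed alike, that change has a median of -3.3 kcal/mol; its middle eight tenths run from -3.6 kcal/mol to -2.8 kcal/mol: this step lies at the upper edge of that span. Add the class's median to a barrier at M06-2X/def2-TZVP: in eight of ten or more of these steps the sum lay within 0.5 kcal/mol of the barrier at ωB97M-V/def2-TZVP; on a next step of the class allow for as much. This step's own sum, 8.1 kcal/mol, misses its barrier at ωB97M-V/def2-TZVP by 0.5 kcal/mol: within the allowance; without the median added the miss is 2.8 kcal/mol; this step is itself among the 42 steps counted.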